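Which way round does the cyano alkyne add to the diazo compound, and how high is the barrier for each orientation?

I start from the structures. One partner is `C[C:8](c1ccccc1)=[N+:6]=[N-:7]`. C8 carries a methyl group and a phenyl ring, then comes N6, then the terminal N7. The other partner is `N#C[C:4]#[CH:5]`. C4 carries the cyano group, and C5 carries only a hydrogen.

The ends of the diazo unit are C8 and N7. The alkyne ends are C4 and C5. I can pair them in two ways, and each pairing closes a ring of five atoms in the product.

Pairing one: the substituted carbon at nitrogen path. Here C8-C5 forms and N7-C4 forms. The product is `C[C@:8]1(c2ccccc2)[CH:5]=[C:4](C#N)[N:7]=[N:6]1`. The cyano-bearing C4 ends up next to N7.

Pairing two: the substituted carbon at carbon path. Here C8-C4 forms and N7-C5 forms. The product is `C[C@:8]1(c2ccccc2)[N:6]=[N:7][CH:5]=[C:4]1C#N`. Now C4 is bonded to C8.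

In both paths the triple bond between C4 and C5 drops to a double bond, and the double bond between C8 and N6 drops to a single bond. The reacting atoms form a ring of five atoms at each transition state.

My questions are these. How far have the new bonds come at each saddle point? Do the two bonds of a path move evenly? How high is each barrier?

I need a measure of progress: by bond order is meant the Wiberg bond order in the IAO basis, at B3LYP-D3(BJ)/def2-SVP.

I take the substituted carbon at nitrogen path. The calculation finds that C8-C5 stands at 34% of its change in bond order at the transition state of the substituted carbon at nitrogen path, while N7-C4 stands at 18% of its change in bond order. As for the sequence, at the transition state of the substituted carbon at nitrogen path, N7-C4 is less advanced than C8-C5.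

I turn to the substituted carbon at carbon path. There C8-C4 stands at 23% of its change in bond order at the transition state of the substituted carbon at carbon path, and N7-C5 stands at 30% of its change in bond order.

Where on the path do the saddle points lie? The transition state is early in both paths. Side by side, the mean share of their change in bond order that the two forming bonds have made at the transition state of the substituted carbon at carbon path, 27%, and that at the transition state of the substituted carbon at nitrogen path, 26%, are about the same.

How evenly do the bonds move? The synchronicity at the transition state of the substituted carbon at nitrogen path, 0.70, is smaller than that at the transition state of the substituted carbon at carbon path, 0.87.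

Now the energies. A convention comes before them: what follows is electronic energy at ωB97M-V/def2-TZVP on geometries from B3LYP-D3(BJ)/def2-SVP in the gas phase wherever nothing else is named, with each barrier counted from the separated molecules.

How high are the barriers? In the calculation, the barrier in electronic energy above the separated molecules at ωB97M-V/def2-TZVP//B3LYP-D3(BJ)/def2-SVP in the gas phase on the substituted carbon at carbon path, 8.8 kcal/mol, and that on the substituted carbon at nitrogen path, 9.6 kcal/mol, are about the same.

What is the gap? The barrier in electronic energy above the separated molecules at ωB97M-V/def2-TZVP//B3LYP-D3(BJ)/def2-SVP in the gas phase of the substituted carbon at nitrogen path and that of the substituted carbon at carbon path lie 0.8 kcal/mol apart, which counts as about the same.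

The verdict follows: the substituted carbon at carbon path and the substituted carbon at nitrogen path lie too close to name a winner.

What about the product side? The reaction energy in electronic energy between the separate, relaxed molecules of the two sides at ωB97M-V/def2-TZVP//B3LYP-D3(BJ)/def2-SVP in the gas phase on the substituted carbon at nitrogen path, -53.6 kcal/mol, is higher than that on the substituted carbon at carbon path, -55.4 kcal/mol.

I finish with the geometry's own level, where the barrier in electronic energy above the separated molecules at B3LYP-D3(BJ)/def2-SVP in the gas phase on the substituted carbon at carbon path, 5.8 kcal/mol, is lower than that on the substituted carbon at nitrogen path, 6.9 kcal/mol.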